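We put the step on the board, `CO[C:7]1=[C:5](OC(C)=O)[CH2:8][C:4](=O)[O:1][CH2:2]1>>CO[C:7]([C:5](OC(C)=O)=[CH2:8])=[CH2:2].O=[C:4]=[O:1]`, and read the left side of it slowly. The six-membered ring holds a double bond between C7 and C5. C7 carries a methoxy group and C5 carries an acetoxy group. C8 is a methylene between C5 and the carbonyl carbon C4, and C2 is a methylene between C7 and the ring oxygen O1. The methoxy-bearing C7 therefore stands next to C2, and the acetoxy-bearing C5 stands next to C8.

The right side shows C4 with both its oxygens as carbon dioxide, and an open chain running from C2 through C7 and C5 to C8. To get there, C8-C4 and C2-O1 break. C8-C5 and C7-C2 each rise to a double bond, O1-C4 rises to a double bond, and C5-C7 drops to a single bond. The step drawn here, read from left to right, is a retro-hetero-Diels-Alder loss of carbon dioxide from a 3,6-dihydro-2-pyranone to a diene.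

The saddle point and the minima on both sides were optimised at B3LYP-D3(BJ)/def2-SVP. We then have M06-2X/def2-TZVP and ωB97M-V/def2-TZVP as single points on those geometries. How high is the barrier at each of the three levels? How far apart do they stand for this one saddle point? And what does each level say of the two sides of the reaction?

As a convention for the board, what follows is electronic energy at B3LYP-D3(BJ)/def2-SVP in the gas phase wherever nothing else is named, with each barrier counted from the reactant at its lowest located minimum. We begin where the geometries were found. The calculation finds a barrier of 40.1 kcal/mol in electronic energy above the reactant at its lowest located minimum at B3LYP-D3(BJ)/def2-SVP in the gas phase. The first of the single points returns a barrier of 47.8 kcal/mol in electronic energy above the reactant at its lowest located minimum at M06-2X/def2-TZVP//B3LYP-D3(BJ)/def2-SVP in the gas phase. The second single point comes to a barrier of 46.0 kcal/mol in electronic energy above the reactant at its lowest located minimum at ωB97M-V/def2-TZVP//B3LYP-D3(BJ)/def2-SVP in the gas phase.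

Now the two sides of the reaction, with the diene and carbon dioxide as separate molecules. We start again from the geometry's own level, which has a reaction energy of -1.0 kcal/mol in electronic energy between the separate, relaxed molecules of the two sides at B3LYP-D3(BJ)/def2-SVP in the gas phase. The first single point yields a reaction energy of -1.5 kcal/mol in electronic energy between the separate, relaxed molecules of the two sides at M06-2X/def2-TZVP//B3LYP-D3(BJ)/def2-SVP in the gas phase. The second one yields a reaction energy of -0.9 kcal/mol in electronic energy between the separate, relaxed molecules of the two sides at ωB97M-V/def2-TZVP//B3LYP-D3(BJ)/def2-SVP in the gas phase.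

Now we return to the barrier and write the shifts beside it, in the same order. Going from B3LYP-D3(BJ)/def2-SVP to M06-2X/def2-TZVP//B3LYP-D3(BJ)/def2-SVP, in electronic energy in the gas phase, raises the barrier, counted from the reactant at its lowest located minimum, by 7.7 kcal/mol. For the other single point, going from B3LYP-D3(BJ)/def2-SVP to ωB97M-V/def2-TZVP//B3LYP-D3(BJ)/def2-SVP, in electronic energy in the gas phase, raises the barrier, counted from the reactant at its lowest located minimum, by 5.9 kcal/mol.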